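What sits on the reacting atoms can be read straight from the reaction as drawn: `C=C[CH:5]=[CH2:9].C#[C:2][CH:4](C)[OH:3]>>C[CH:4]=[O:3].C#[C:2][CH:5](C=C)[CH3:9]`. Its class: steps of two public data sets, computed anew, in which bonds between the same elements form, break and change their order in the same pattern.

Which molecules meet? One is butadiene, `C=C[CH:5]=[CH2:9]`, two vinyl units joined by a single bond. C5 is an inner carbon of one double bond and carries the other vinyl group and one hydrogen. C9 is the methylene end of that same double bond and bears two hydrogens. The other molecule is an alkynyl alcohol, `C#[C:2][CH:4](C)[OH:3]`.

What stands on the reacting atoms of the alcohol? C4 is a secondary alcohol carbon: it carries a methyl group, one hydrogen, the oxygen O3 and the ethynyl group, attached through C2. C2 is the inner carbon of the terminal alkyne, triply bonded to the end carbon, which bears a hydrogen. O3 is bonded to C4 and to H3.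

Which bonds are lost or change their order? Two single bonds of the alcohol go: O3-H3 breaks and C4-C2 breaks. C4-O3 rises to a double bond, and C5-C9 drops to a single bond.

Which bonds are new? Two, and both end on the diene: H3-C9 forms at the methylene end, and C2-C5 forms at the inner carbon.

Which atoms make up the ring? At the saddle point the reacting atoms form a ring of six atoms: H3, O3, C4, C2, C5 and C9.

What is new in the products? One is acetaldehyde, `C[CH:4]=[O:3]`, with its new carbonyl group between C4 and O3. The other is the enyne `C#[C:2][CH:5](C=C)[CH3:9]`, in which C5 now bears the ethynyl group, and C9, with the former H3 on it, is a methyl group.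

On geometries from B3LYP-D3(BJ)/def2-SVP throughout: electronic energies in the gas phase, with barriers from the separated molecules. This step's barrier reads 57.4 kcal/mol at B3LYP/def2-SVP and 50.4 kcal/mol at B3LYP-D3(BJ)/def2-SVP, a move by -7.0 kcal/mol. The 68 steps of its class computed alike show -6.6 kcal/mol in the median for that change, eight of ten between -8.1 kcal/mol and -5.6 kcal/mol: this step lies inside that span. The barrier at B3LYP/def2-SVP with the class's median added came within 1.5 kcal/mol of the barrier at B3LYP-D3(BJ)/def2-SVP in eight of ten or more of these steps: allow for as much on a next step of the class. This step's own sum, 50.8 kcal/mol, misses its barrier at B3LYP-D3(BJ)/def2-SVP by 0.4 kcal/mol: within the allowance; without the median added the miss is 7.0 kcal/mol; this step is one of the 68 steps counted.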